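`C[C@H:3]1[C:8](=O)[CH:7]=[C:5]1Cl>>C/[CH:3]=[C:5](\Cl)[CH:7]=[C:8]=O`

`C[C@H:3]1[C:8](=O)[CH:7]=[C:5]1c1cccc(C(F)(F)F)c1>>C/[CH:3]=[C:5](\c1cccc(C(F)(F)F)c1)[CH:7]=[C:8]=O`

The pair shown is made of two reactions of a single class: from left to right as drawn, an electrocyclic ring opening of a cyclobutenone to a vinylketene each time.

Both reactions share one core: the chloro member and the 3-(trifluoromethyl)phenyl member each have on the left-hand side a four-membered carbon ring with a ketone and one ring double bond, and on the right-hand side an open chain with a ketene end. On the left-hand side the ring runs through C3, C8, C7 and C5. C3 bears the methyl group and a hydrogen, C8 is the ketone carbon, C7 bears a hydrogen, and C5 bears the group that varies. On the right-hand side the chain runs from the methyl group through C3, C5 and C7 to C8, which is bonded to the oxygen. The C8-C3 bond breaks, and so the ring is gone. C8-C7 rises to a double bond. C5-C3 rises to a double bond. C7-C5 drops to a single bond. Each of these bonds joins atoms already bonded on the left-hand side, and the right-hand side has no bond between atoms that stood apart there.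

The one group changed between the members stands on C5 on both sides: a chlorine atom in the chloro member, a substituted phenyl ring in the 3-(trifluoromethyl)phenyl member. C5 is itself an atom whose bonds change. The trifluoromethyl group stands further off, on the phenyl ring, meta to the carbon bonded to C5.

Only the level changes; the reaction energies stay electronic and in the gas phase; right-hand side less left-hand side, taken between the reactant and the product, each at its lowest located minimum: that is either member's reaction energy; lower means more negative or less positive, and a lower member is named only where the two differ by more than 1.0 kcal/mol; the same structures, those optimised at B3LYP-D3(BJ)/def2-SVP, are used at both levels. The chloro member has a reaction energy of -4.3 kcal/mol at B3LYP/def2-SVP, the 3-(trifluoromethyl)phenyl member one of 1.3 kcal/mol: the chloro member is lower in reaction energy by 5.6 kcal/mol. At B3LYP-D3(BJ)/def2-SVP, -4.3 kcal/mol is computed as the reaction energy of the chloro member, 0.1 kcal/mol as that of the 3-(trifluoromethyl)phenyl member, so that the chloro member lies 4.4 kcal/mol lower. The difference, the 3-(trifluoromethyl)phenyl member's reaction energy less the chloro member's, is what a formal exchange would cost or give: the 3-(trifluoromethyl)phenyl member's reaction forwards together with the chloro member's backwards. On going from B3LYP/def2-SVP to B3LYP-D3(BJ)/def2-SVP the reaction energy of the chloro member shifts by 0.0 kcal/mol, the one of the 3-(trifluoromethyl)phenyl member by -1.2 kcal/mol; the difference reads +5.6 kcal/mol at B3LYP/def2-SVP and +4.4 kcal/mol at B3LYP-D3(BJ)/def2-SVP and so changes by 1.2 kcal/mol. The count for this class covers 350 pairs built from 307 reactions: one reaction energy shifts by 0.6 kcal/mol and a pair's difference by 0.4 kcal/mol (median sizes); in eight pairs out of ten the difference changes by 0.8 kcal/mol at most; a lower member can be named at B3LYP/def2-SVP in 253 pairs: at B3LYP-D3(BJ)/def2-SVP the same member is lower in 238, the other in none, and the call is too close in 15; this pair was itself counted. If the pair is a new one of this class, the difference at B3LYP-D3(BJ)/def2-SVP can be put equal to the one at B3LYP/def2-SVP, a rule that is off by 0.8 kcal/mol or less eight times out of ten; the ranking is kept in 238 of 253 ranked pairs; for a single reaction energy the median shift is 0.6 kcal/mol, above the difference's 0.4 kcal/mol yet under two times that; whether either level is right in itself, these counts do not say. Carried over unchanged, this pair's difference would be off by 1.2 kcal/mol, outside the 0.8 kcal/mol allowed; the chloro member stays the lower member, at B3LYP/def2-SVP and at B3LYP-D3(BJ)/def2-SVP.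

How often such an estimate holds was counted on some computed cases of the class; for further cases it may hold less often.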